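State where the transition state of this step lies and how high its barrier is, following the changing bonds from the reactant end to the product end.

The amine borane `Fc1ccc([NH2+:5][BH3-:3])cc1` has N5 and B3 joined by a single bond. N5 carries a fluorophenyl ring, H5 and one other hydrogen, and it bears a formal positive charge. The fluorine stands on the ring carbon opposite the one bonded to N5. B3 carries H3 and two other hydrogens, and it bears a formal negative charge. The partner `C[CH:9]=[O:1]` has C9 double-bonded to O1, and C9 also carries a methyl group and one hydrogen.

The reaction as drawn is `Fc1ccc([NH2+:5][BH3-:3])cc1.C[CH:9]=[O:1]>>Fc1ccc([NH:5][BH2:3])cc1.C[CH2:9][OH:1]`.

As drawn, from left to right, this step is a transfer of two hydrogens from an amine borane to a carbonyl group.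

H5 moves from nitrogen to oxygen and H3 from boron to carbon. Two bonds form, H5-O1 and H3-C9, and two break, H5-N5 and B3-H3. C9-O1 drops to a single bond. N5 and B3 are neighbours, and so are O1 and C9. In `Fc1ccc([NH:5][BH2:3])cc1` N5 keeps the ring and one hydrogen, B3 keeps two hydrogens, and neither carries a formal charge. In `C[CH2:9][OH:1]` C9 holds the former H3 beside its methyl group and its other hydrogen, and O1 holds the former H5.

Two matters remain open: the place of the transition state on the path and the height of the barrier. To answer them, read every energy as electronic energy at B3LYP-D3(BJ)/def2-SVP in the gas phase unless the sentence names something else, and every barrier as measured from the complex of the two partners. The bond orders are of Wiberg's kind, in the IAO basis.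

Where does the transition state lie? The transition state is reached at 34% of the stretch of the path in which the bonds change. How far have the bond changes come at that point? Judged by how far the bond changes have come at the transition state, 36% on average (under 40% early, over 60% late), the transition state is early; the per cent of the stretch says where it lies on the way, which is another measure. The atoms to look at there are H5 and H3, each with its old and its new partner. 34% of the way along the stretch of the path in which the bonds change the electronic energy at B3LYP-D3(BJ)/def2-SVP in the gas phase lies 11.2 kcal/mol above the complex of the two partners; H5-O1 measures 1.36 Å (bond order 0.30), H3-C9 measures 1.40 Å (0.41), H5-N5 measures 1.15 Å (0.59), B3-H3 measures 1.36 Å (0.53).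

How high is the barrier? The calculation gives a barrier of 11.2 kcal/mol above the complex of the two partners, in electronic energy at B3LYP-D3(BJ)/def2-SVP in the gas phase. Beside it stands a barrier of 15.5 kcal/mol above the complex of the two partners, in electronic energy at ωB97M-V/def2-TZVP//B3LYP-D3(BJ)/def2-SVP in the gas phase.

Then look again at H5-N5 and B3-H3, and at the two new bonds H5-O1 and H3-C9. 74% of the way along the stretch of the path in which the bonds change the electronic energy at B3LYP-D3(BJ)/def2-SVP in the gas phase lies 8.3 kcal/mol below the complex of the two partners; H5-O1 measures 0.98 Å (bond order 0.78), H3-C9 measures 1.11 Å (0.86), H5-N5 measures 1.80 Å (0.09), B3-H3 measures 1.86 Å (0.08).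

At 74% of that stretch the path is not yet at its end: the energy there lies 9.3 kcal/mol above the minimum at the product end of the path. The step has a reaction energy of -17.6 kcal/mol between the minima at the two ends of the path, in electronic energy at B3LYP-D3(BJ)/def2-SVP in the gas phase.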